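The one bond to be made in `N#CC[C:5](=[CH2:3])[N-:6][N+:9]#[C:4]c1ccccc1>>N#CC[C:5]1=[N:6][N:9]=[C:4](c2ccccc2)[CH2:3]1` is C4-C3, and no bond has to break. C3 is the methylene end of the vinyl unit, and C4 is the nitrile imine carbon that bears the phenyl ring. C5 carries the cyanomethyl group, and the formal charges sit on the two nitrogens: minus on N6, plus on N9. The drawing also redistributes the bonds between these atoms. C5-C3 drops to a single bond. N6-C5 rises to a double bond. C4-N9 is drawn triple on the left and double on the right. The product `N#CCC1=NN=C(c2ccccc2)C1` holds a five-membered ring, and both formal charges are gone.

The step drawn here, read from left to right, is a 1,5-electrocyclisation of an N-vinyl nitrile imine. For the analysis of this step, charges are IAO charges and bond orders are Wiberg bond orders in the IAO basis, at B3LYP-D3(BJ)/def2-SVP.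

The drawing leaves several matters open. How close are the two carbons at the saddle point? How far have the other bonds shifted there? Does charge build up on either end of the new bond?

The structure located for the saddle point has a single imaginary frequency of 441i cm-1. Across the gap between the two carbons, the calculation finds C4-C3 at 2.38 Å at the transition state and C4-C3 at 1.51 Å at the product end of the path. The forming bond reaches a bond order of 0.33 for C4-C3 at the transition state, and C4-C3 has covered 28% of the way to its product bond order. The remaining bonds stand at a bond order of 1.32 for N6-C5, a bond order of 1.98 for C4-N9 and a bond order of 1.54 for C5-C3. Where does this place the saddle point between the two ends? The saddle point is early, and the path runs in one stage.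

Now the charges at the two carbons. The carbon bearing the phenyl ring shows C4 with a charge of 0.07 e at the reactant end of the path and C4 with a charge of 0.06 e at the transition state. The methylene end carries C3 with a charge of -0.38 e at the reactant end of the path and C3 with a charge of -0.38 e at the transition state.

How high is the climb to the saddle point? Barriers are counted from the reactant at its lowest located minimum; unless something else is named they are given in electronic energy, in the gas phase, at B3LYP-D3(BJ)/def2-TZVP//B3LYP-D3(BJ)/def2-SVP. The calculation gives a 17.1 kcal/mol barrier in electronic energy above the reactant at its lowest located minimum at B3LYP-D3(BJ)/def2-TZVP//B3LYP-D3(BJ)/def2-SVP in the gas phase. Does a continuum around the molecule alter that height? Going from the gas phase to the SMD (solvation model based on density) continuum model of acetonitrile at B3LYP-D3(BJ)/def2-SVP, in electronic energy, moves the barrier, counted from the reactant at its lowest located minimum, by 0.1 kcal/mol, which counts as about the same. Where does the step end? The two sides of the step are separated by a reaction energy in electronic energy between the separate, relaxed molecules of the two sides at B3LYP-D3(BJ)/def2-TZVP//B3LYP-D3(BJ)/def2-SVP in the gas phase that comes to -37.9 kcal/mol. On the same geometries the more reliable ωB97M-V/def2-TZVP gives this step a reaction energy of -48.6 kcal/mol.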